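Frontier orbitals come first, and I take them before anything else. Partner A is `[cH:2]1cn[c:7](-c2ncco2)[n:3][n:4]1`, which bears C2, N3, N4 and C7, and partner B is `[CH:6]#[C:1]c1cccc(Cl)c1`, which bears C1 and C6. Read every energy as enthalpy at ωB97M-V/def2-TZVP on geometries from B3LYP-D3(BJ)/def2-SVP in the gas phase unless the sentence names something else, and every barrier as measured from the separated molecules. Partner A has the HOMO of partner A at -6.6 eV at B3LYP-D3(BJ)/def2-SVP and the LUMO of partner A at -2.3 eV at B3LYP-D3(BJ)/def2-SVP. Partner B has the HOMO of partner B at -6.7 eV at B3LYP-D3(BJ)/def2-SVP and the LUMO of partner B at -1.4 eV at B3LYP-D3(BJ)/def2-SVP. Which filled orbital and which empty orbital lie closest across the two partners? The gap from the HOMO of partner B to the LUMO of partner A at B3LYP-D3(BJ)/def2-SVP, 4.4 eV, is smaller than the gap from the HOMO of partner A to the LUMO of partner B at B3LYP-D3(BJ)/def2-SVP, 5.2 eV. I keep that pairing in mind and write the step out: `c1coc(-[c:7]2nc[cH:2][n:4][n:3]2)n1.Clc1cccc([C:1]#[CH:6])c1>>Clc1cccc(-[c:1]2[c:7](-c3ncco3)nc[cH:2][cH:6]2)c1.[N:3]#[N:4]`. The step drawn here, read from left to right, is a Diels-Alder reaction of a triazine or pyridazine with an alkyne in which dinitrogen leaves in the same kinetic step. From the saddle point the path followed at this level leads down to the aromatic ring and dinitrogen and passes the bicyclic adduct's geometry without stopping at a minimum.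

Now I read the drawing. Two bonds form, C2-C6 and C7-C1. Two bonds break, C2-N4 and N3-C7. N3 and N4 leave as `N#N`, and the remaining atoms make up `Clc1cccc(-[c:1]2[cH:6][cH:2]cn[c:7]2-c2ncco2)c1`. The new ring in that product has six members and holds one nitrogen. C2 and C6 each carry a hydrogen. C7 carries the five-membered ring, and C1 carries the chlorinated benzene ring. So one new bond joins two carbons bearing hydrogen, and the other joins two carbons bearing rings. Do the two new bonds form evenly? Do the two old bonds give way as a pair? Where on the path does the saddle lie?

I turn to the geometry of the saddle. The optimised structure has lengths of 1.90 Å for C2-C6 and 2.64 Å for C7-C1 and 1.40 Å for C2-N4 and 1.37 Å for N3-C7 at the transition state. I need bond orders next. The charges are IAO charges and the bond orders are of Wiberg's kind, in the IAO basis, at B3LYP-D3(BJ)/def2-SVP. For the new bonds, the bond order of C2-C6 at the transition state, 0.51, is larger than that of C7-C1, 0.16. Along the path C2-C6 changes before C7-C1. Now the old bonds. Along the path C2-N4 and N3-C7 change together. That settles the pair, and I move on to the position. The four forming and breaking bonds have made 20% of their change in bond order on average at the transition state, and the saddle point is early. The path runs in two stages through a single transition state, with no minimum between them.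

Which partner gives electrons? Partner B has given up 0.09 e of charge at the transition state, and partner A has taken up 0.09 e of charge at the transition state. What does it cost to bend each partner into shape? The electronic distortion energy of partner B at B3LYP-D3(BJ)/def2-SVP in the gas phase, 11.4 kcal/mol, is smaller than that of partner A, 20.2 kcal/mol. I set the contact between them beside those costs. The 20.2 kcal/mol of electronic energy to distort partner A, the 11.4 kcal/mol of electronic energy to distort partner B and the electronic interaction energy of -18.2 kcal/mol between them add up to the barrier of 13.4 kcal/mol in electronic energy above the separated molecules at B3LYP-D3(BJ)/def2-SVP in the gas phase.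

How high is the climb in enthalpy? The calculation gives a 21.8 kcal/mol barrier above the separated molecules, in enthalpy at ωB97M-V/def2-TZVP//B3LYP-D3(BJ)/def2-SVP in the gas phase. Where does the step end? It ends with a reaction energy of -100.0 kcal/mol between the separate, relaxed molecules of the two sides, in enthalpy at ωB97M-V/def2-TZVP//B3LYP-D3(BJ)/def2-SVP in the gas phase.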